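Let us start with what the forecaster can see, and what stays hidden. On the board stands the reactant `[H]/N=[CH:2]\[C:9](=N/[H])[C:4](=O)[OH:6]`, and beside it the two fragments, `N=[C:9]=[C:4]=O` and `[H]/N=[CH:2]\[OH:6]`. The list of changing bonds is given as well. C2-O6 forms. C9-C2 breaks. C4-O6 breaks. The reacting atoms C2, C9, C4 and O6 make a ring of four atoms. The hydroxyl oxygen O6 leaves the carboxyl carbon C4 and ends up on the imine carbon C2, and it keeps its hydrogen on the way. What the forecaster cannot see is any energy, any distance, any bond order.

Now the reasoning, as we retell it. The forecaster reasoned that a four-centre exchange of this kind would offer poor orbital overlap. It reasoned that no hydrogen transfer would help, since the hydroxyl hydrogen stays where it is. The forecaster thought that no lone pair outside the four-membered array could assist the bond breaking, which is probably mistaken, since the carbonyl oxygen and both imine nitrogens carry lone pairs aligned with the breaking bonds. The forecaster judged the cumulated fragment to be costly to make, and it thought the conjugation of the reactant would be lost along the way. From all this a high barrier was expected. The forecaster argued that a reaction with such costly products should have a late transition state. The new bond to oxygen was expected to be fairly advanced there, beyond a normal single bond yet inside a nonbonded contact. The carbon-carbon bond was expected to be stretched well away from its reactant value.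

Then we turn to the calculation, geometry to begin with. At the start the calculation gives C9-C2 at 1.50 Å at the reactant end of the path and C4-O6 at 1.35 Å. At the saddle point it gives 1.64 Å for C2-O6 and 2.10 Å for C9-C2 and 1.72 Å for C4-O6 at the transition state. For the shape of the path, the path runs in one stage.

How much of each bond is left there? A word on terms: by bond order is meant the Wiberg bond order in the IAO basis, by charge the IAO charge, at B3LYP-D3(BJ)/def2-SVP. The calculation gives C2-O6 with a bond order of 0.60 at the transition state, C9-C2 with a bond order of 0.34 and C4-O6 with a bond order of 0.50. Averaged over these bonds, the three forming and breaking bonds have made 58% of their change in bond order on average. The bond that stays inside the cumulated fragment appears as C4-C9 with a bond order of 1.21.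

Now we need an energy, and a convention for it: barriers are counted from the minimum at the reactant end of the path; unless something else is named they are given in electronic energy, in the gas phase, at ωB97M-V/def2-TZVP//B3LYP-D3(BJ)/def2-SVP. For the climb the calculation gives a barrier of 95.4 kcal/mol in electronic energy above the minimum at the reactant end of the path at ωB97M-V/def2-TZVP//B3LYP-D3(BJ)/def2-SVP in the gas phase. For the whole step it gives a reaction energy of 57.0 kcal/mol in electronic energy between the minima at the two ends of the path at ωB97M-V/def2-TZVP//B3LYP-D3(BJ)/def2-SVP in the gas phase.

So we go through the guesses one by one. On the height of the climb, the blind forecast of 60.0 kcal/mol for the barrier in electronic energy above the minimum at the reactant end of the path at ωB97M-V/def2-TZVP//B3LYP-D3(BJ)/def2-SVP in the gas phase came out 35.4 kcal/mol too low. On the place of the saddle point along the path, the blind forecast that the transition state would be late does not hold: this is a central transition state. On the new bond to oxygen, the blind forecast of 1.85 Å for C2-O6 at the transition state came out 0.21 Å too long. On the carbon-carbon bond, the forecast of 2.05 Å for C9-C2 came out 0.05 Å too short, which counts as a hit.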